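Which bonds change between the labelled atoms of this step, and what margin belongs on a barrier of its class? In `C[SiH:8](C)[C:9](c1ccc(Br)cc1)=[O:7]>>C[SiH:8](C)[O:7][C:9]c1ccc(Br)cc1`, the left-hand molecule has C9 bonded to three partners: O7 by a double bond, Si8 by a single bond, and a benzene ring that carries bromine para to C9. Si8 bears two methyl groups and one hydrogen. The step drawn here, read from left to right, is a 1,2-shift of silicon from carbon to oxygen in an acylsilane. The reactant, `C[SiH:8](C)[C:9](=[O:7])c1ccc(Br)cc1`, has O7 as a terminal oxygen, bonded to C9 alone, and Si8 and O7 stand on the same carbon with no bond between them. In the product, `C[SiH:8](C)[O:7][C:9]c1ccc(Br)cc1`, O7 bridges Si8 and C9. The Si8-O7 bond forms and the Si8-C9 bond breaks. C9-O7 drops to a single bond. C9 ends with two neighbours, O7 and the ring carbon, and is drawn as a neutral carbene centre. Neither side bears a formal charge. A solvent model enters by single points alone, on the geometries optimised in the gas phase; a barrier is counted from the reactant at its lowest located minimum; the level is B3LYP-D3(BJ)/def2-SVP throughout, and the kind of energy is electronic. This step's barrier stands at 36.0 kcal/mol in the gas phase and at 37.3 kcal/mol in a conductor-like polarizable continuum model of acetonitrile: a change of +1.3 kcal/mol. With 105 steps of this class counted, the shifts centre on a median of +1.0 kcal/mol, with eight of ten inside +0.2 kcal/mol to +1.7 kcal/mol; this step is one of the counted; it lies within that span. Where a further step of this class comes in, add 1.0 kcal/mol to its barrier in the gas phase to estimate the one in the conductor-like model of acetonitrile, plus or minus 0.8 kcal/mol, the span's greatest distance from the median; the margin tells how well the one medium's barrier can stand in for the other's, nothing on the continuum model's accuracy; with 0.8 kcal/mol of margin on 1.0 kcal/mol, eight cases of ten share the sign of the shift, while its size runs from +0.2 kcal/mol to +1.7 kcal/mol. On the present step 36.0 kcal/mol plus 1.0 kcal/mol comes out at 37.0 kcal/mol, beside 37.3 kcal/mol computed in the conductor-like model of acetonitrile, so that 0.3 kcal/mol lies between the two, inside the margin; without the 1.0 kcal/mol of the rule the gap is 1.3 kcal/mol.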